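How close does a tert-butyl radical come to the substrate at the saddle point, and what does that approach cost? Begin with the reaction as drawn: `c1(cc(cc(c1OCc1ccsc1)Cl)Cl)[C:2](n1cncc1)=[CH2:7].[C:3](C)(C)C>>c1(Cl)cc(Cl)cc(c1OCc1ccsc1)[C:2]([CH2:7][C:3](C)(C)C)n1ccnc1`. In kind, the step is an attack of a carbon radical on the methylene carbon of a vinyl arene.

What has to change? Compare the two sides of the drawing. One bond forms, C7-C3. C7-C2 is drawn as a double bond on the left, and on the right it becomes single. No bond breaks.

Now look at what sits on the reacting atoms. C3 is the radical carbon and carries three methyl groups. C7 carries two hydrogens. C2 carries a five-membered ring with two nitrogens, joined through nitrogen, and a benzene ring with two chlorines. Next to the point of attachment on that benzene ring stands an ether oxygen, linked through a methylene to a thiophene ring. In the product, the radical centre is C2.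

So you have two questions for the saddle point. How far apart are C7 and C3? And has C7-C2 stretched? The optimised structure has C7-C3 measuring 2.32 Å in the transition structure, with C7-C2 at 1.35 Å at the transition state. For comparison, the two minima have C7-C2 measuring 1.33 Å at the path's reactant end and a C7-C2 distance of 1.50 Å at the path's end. Against the forming distance stands a C7-C3 distance of 1.55 Å at the product end of the path.

What does all this cost? One note on the energies: the measure is gas-phase electronic energy, from the complex of the two partners. The source of both geometries and energies is the neural network potential OrbMol v2. For this addition, the computation finds a 5.4 kcal/mol barrier. And where does the step finish? The answer is a reaction energy of -27.6 kcal/mol between the minima at either end. A single arrangement and conformer of the partners was followed, and a lower one is not ruled out. The potential approximates ωB97M-V in def2-TZVPD.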